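Seeing `CC[C:8](C)=[N+:4]=[N-:7].FC(F)(F)OC[C:2]#[CH:1]>>CC[C@:8]1(C)[N:4]=[N:7][CH:1]=[C:2]1COC(F)(F)F`, the forecaster thought of C8 as the nucleophilic end of the diazo unit and of N7 as its electrophilic end.

As drawn, from left to right, this step is a 1,3-dipolar cycloaddition of a diazo compound to an alkyne.

As for the two molecules, partner A is `CC[C:8](C)=[N+:4]=[N-:7]`, which bears N4, N7 and C8, and partner B is `[CH:1]#[C:2]COC(F)(F)F`, which bears C1 and C2. C8 carries an ethyl and a methyl group. C2 carries a methylene group linked to the trifluoromethoxy group, and C1 keeps its hydrogen. The new bonds C8-C2 and N7-C1 form, and the drawn product holds a ring of five atoms: C8, N4, N7, C1 and C2.

How high should the barrier be? The forecaster reasoned that the ethyl and methyl groups should make C8 a stronger nucleophile. It reasoned that the side chain should pull electron density out of the triple bond and, probably mistakenly, that this should favour attack at C2; such a pull usually makes the far carbon, C1, the more electrophilic one. The groups on C8 and the side chain on C2 should exact a cost in energy at the new carbon-carbon bond. From this balance the forecaster inferred a figure for the barrier.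

Where should the two forming bonds stand at the transition state? The forecaster reasoned that C8 would act as the nucleophile and, on the same probably mistaken premise, C2 as the more electrophilic site. It expected C8-C2 to be the shorter of the two forming bonds at that point, with N7-C1 the longer.

What should the transition state look like? The forecaster expected a strongly exothermic step, since two pi bonds would be traded for two sigma bonds. It concluded that the transition state should be early, with both forming bonds still long.

The first question to settle is the height of the barrier. Energies are given in electronic energy at ωB97M-V/def2-TZVP//B3LYP-D3(BJ)/def2-SVP in the gas phase and a barrier is counted from the separated molecules, unless something else is named. The calculation gives a barrier of 9.6 kcal/mol at ωB97M-V/def2-TZVP//B3LYP-D3(BJ)/def2-SVP in the gas phase, in electronic energy, above the separated molecules. The blind forecast of 18.0 kcal/mol for the barrier in electronic energy above the separated molecules at ωB97M-V/def2-TZVP//B3LYP-D3(BJ)/def2-SVP in the gas phase proved 8.4 kcal/mol too high.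

What does the whole step release? Between its two ends stands a reaction energy of -62.9 kcal/mol at ωB97M-V/def2-TZVP//B3LYP-D3(BJ)/def2-SVP in the gas phase, in electronic energy, between the separate, relaxed molecules of the two sides.

How long are the forming bonds at the saddle point? The optimised structure has C8-C2 measuring 2.34 Å at the transition state. The forecast of 2.30 Å for C8-C2 proved 0.04 Å too short, which counts as a hit. The second new bond comes next, with N7-C1 measuring 2.27 Å. The forecast of 2.40 Å for N7-C1 proved 0.13 Å too long, which counts as a hit. The guess that C8-C2 would be the shorter of the two forming bonds did not hold, however. Closing the ring then brings C8-C2 measuring 1.51 Å at the product end of the path and N7-C1 measuring 1.43 Å.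

How much charge has moved between the two molecules by then? Charges are IAO charges and bond orders are Wiberg bond orders in the IAO basis, at B3LYP-D3(BJ)/def2-SVP. In this structure, partner A has given up 0.14 e of charge at the transition state, and partner B has taken up 0.14 e of charge at the transition state. On the diazo carbon, the computed values set C8 with a charge of -0.07 e at the reactant end of the path beside C8 with a charge of 0.02 e at the transition state. At the outer nitrogen the pair is N7 with a charge of -0.19 e at the reactant end of the path and N7 with a charge of -0.10 e at the transition state.

What has happened to the bonds that the two molecules bring with them? The saddle point has a bond order of 1.30 for C8-N4, a bond order of 2.56 for C2-C1 and a bond order of 2.27 for N4-N7.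

How far have the new bonds come, and where on the path does the saddle point lie? Here the bond order of C8-C2 at the transition state, 0.26, and that of N7-C1, 0.27, are about the same. C8-C2 has made 26% of its change in bond order at the transition state, and N7-C1 has made 24% of its change in bond order. On average the two forming bonds stand at 25% of their change in bond order. C8-C2 and N7-C1 are about equally far along at the transition state. The path has a single stage. The blind forecast that the transition state would be early holds: the saddle point is early.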